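Problem as set: take `N[CH:4]1[C:2](=O)[CH2:1]1>>N[CH2:4][CH:1]=[C:2]=O`, where the three-membered ring ketone `NC1CC1=O` becomes the open-chain product `NCC=C=O`. How high is the barrier above the reactant, and where does the transition state stand between the two sides? The RGD1 data set gives the saddle point and the energies: electronic energies at B3LYP-D3/TZVP in the gas phase, each side as the set optimised it. Ours, on the set's geometries, are the bond orders (Wiberg, IAO basis) and the IAO charges, at B3LYP-D3(BJ)/def2-SVP. The set assigned the saddle point to this reaction with a trained classifier, and it reports no path followed from it at a DFT level.

Solution. Read the structures. In the reactant, C4, C2 and C1 make up the ring, the amino group stands on C4, and H1 is bonded to C1. In the product, the former H1 is bonded to C4, the ring is open, and C1 and C2 share a double bond. So C4-H1 forms, C1-H1 breaks and C4-C2 breaks. The reacting atoms H1, C1, C2 and C4 form a four-atom ring at the saddle point.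

What would one say blind? The forecaster reasoned that a hydrogen bridging two neighbouring carbons while a sigma bond is cleaved should be costly. It expected opening of the small ring and support from the nitrogen lone pair at C4 to bring the cost down. The forecaster thought the product should lie below the reactant, which it expected to help as well. On geometry, the forecaster expected a bridging H1 that would sit closer to C1 than to C4.

How high, then? The data set's saddle point has a barrier above the reactant that comes to 49.3 kcal/mol. On the height, the blind forecast of 46.0 kcal/mol for the barrier came out 3.3 kcal/mol too low. Product against reactant comes out as a reaction energy of -21.8 kcal/mol. The way back has a 71.2 kcal/mol reverse barrier above the product.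

Where is H1? The optimised saddle point shows lengths of 1.20 Å for C4-H1 and 1.46 Å for C1-H1 and 1.55 Å for C4-C2 at the transition state. The forecast of 1.42 Å for C4-H1 came out 0.22 Å too long. For the bond to the old partner, the forecast of 1.27 Å for C1-H1 came out 0.19 Å too short.

How far has each bond changed? On the hydrogen's two bonds: C4-H1 has made 65% of its change in bond order, and C1-H1 has made 68% of its change in bond order. For the ring bond, C4-C2 has made 15% of its change in bond order. On average the three forming and breaking bonds stand at 50% of their change in bond order, and the transition state is central.

Answer: a barrier of 49.3 kcal/mol above the reactant at B3LYP-D3/TZVP; a central transition state.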